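`[Cl:4][C:8][Cl:7].C[C:6]#[CH:5]>>C[C:6]1=[CH:5][C:8]1([Cl:4])[Cl:7]`

`[Cl:4][C:8][Cl:7].[CH:5]#[CH:6]>>[Cl:4][C:8]1([Cl:7])[CH:5]=[CH:6]1`

Each of the two reactions drawn here, read from left to right, is an addition of a singlet carbene to an alkyne (a cyclopropene forms).

The carbene is the same in both: `[Cl:4][C:8][Cl:7]`, a single carbon, C8, carrying two chlorines, Cl4 and Cl7. In the methyl member it meets propyne, `[CH:5]#[C:6]C`; in the hydrogen member it meets acetylene, `[CH:5]#[CH:6]`. In both members the two alkyne carbons are C5 and C6, and C5 carries a hydrogen. The new bonds are C8-C5 and C8-C6, so C8 ends up joined to both alkyne carbons. No bond breaks as drawn, and the C5-C6 triple bond becomes a double bond. Cl4 and Cl7 stay on C8. The one group that is changed is the group on C6: a methyl group in the methyl member, a hydrogen in the hydrogen member. It sits directly on C6, an atom that gains a bond. Each product holds a three-membered ring: `CC1=CC1(Cl)Cl` in the methyl member, with the methyl group on the ring double bond, and `ClC1(Cl)C=C1` in the hydrogen member.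

Each structure is the one optimised at B3LYP-D3(BJ)/def2-SVP, whatever the level of its energy; no lower barrier is named where the two lie within 1.0 kcal/mol; the barriers are given in electronic energy, in the gas phase; both members' barriers are counted from the separated molecules.

At M06-2X/def2-TZVP the calculation gives 3.0 kcal/mol for the methyl member and 5.2 kcal/mol for the hydrogen member: the methyl member has the lower barrier, by 2.2 kcal/mol.

At ωB97M-V/def2-TZVP one finds a barrier of 4.2 kcal/mol for the methyl member and of 6.8 kcal/mol for the hydrogen member: the two lie 2.6 kcal/mol apart, and the methyl member has the lower barrier.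

Between M06-2X/def2-TZVP and ωB97M-V/def2-TZVP the two barriers move by +1.2 kcal/mol (the methyl member) and +1.6 kcal/mol (the hydrogen member); the hydrogen member's barrier less the methyl member's makes a gap of +2.2 kcal/mol before the change and of +2.6 kcal/mol after, a move of 0.4 kcal/mol.

With 135 pairs of 88 reactions of this class counted, a gap moves by 0.1 kcal/mol in the median where a barrier moves by 1.8 kcal/mol (sizes alone), and by 0.2 kcal/mol or less in eight pairs of ten; the order that is called at M06-2X/def2-TZVP, in 33 pairs, stands at ωB97M-V/def2-TZVP in 27, is turned round in none and is too close to call in 6; this pair is one of those counted.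

When a further pair of the class is taken up, carry the gap over from M06-2X/def2-TZVP to ωB97M-V/def2-TZVP unchanged and allow 0.2 kcal/mol, which covers eight cases of ten; against a gap's 0.1 kcal/mol, a barrier's own median move is 1.8 kcal/mol: twice as much or more; none of these numbers says how accurate either level is.

This pair's gap moves by 0.4 kcal/mol, beyond the allowance of 0.2 kcal/mol; the pair's order holds: the methyl member has the lower barrier at M06-2X/def2-TZVP and at ωB97M-V/def2-TZVP.

How often such an estimate holds was counted on some computed cases of the class; for further cases it may hold less often.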